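How high is the barrier for `CCOC(=O)[C:1](=[CH2:7])/[CH:3]=[CH:4]\[CH3:5]>>CCOC(=O)/[C:1]([CH3:7])=[CH:3]/[CH:4]=[CH2:5]`, and what does the top of the path look like?

On seeing the structures the forecaster pictured H5 moving from the methyl carbon C5 to the methylene carbon C7, with both double bonds relocating in the same movement. As drawn, from left to right, this step is a [1,5]-sigmatropic hydrogen shift.

Let us read the drawing slowly. In the reactant, C1 carries the ester group, a double bond to the methylene carbon C7 and a single bond to C3. C3 is double-bonded to C4, and C4 bears the methyl carbon C5, which holds H5. In the product, C7 is a methyl carbon, C1 is double-bonded to C3, and C5 is the terminal methylene of a vinyl group on C3. So H5-C5 breaks and H5-C7 forms. C3-C1 and C5-C4 each rise to a double bond, while C4-C3 and C1-C7 each drop to a single bond.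

Now follow the forecaster, who had only these structures to go on. The forecaster reasoned that the step would be hard, since a carbon-hydrogen bond would have to be stretched considerably before the new one gave anything back. It also expected the cyclic array of atoms to need compressing. The forecaster thought the ester group on C1 would pull electron density from the diene and ease the climb slightly. It expected the ester to gain conjugation with the new diene in the product. The forecaster reasoned that this pull would put H5 closer to C5 than to C7 at the transition state. It judged both bonds partly made even so, and it concluded that the transition state would be central.

With that in mind, turn to the calculation and begin with the bond that must give way. The path opens with an H5-C5 distance of 1.10 Å at the reactant end of the path. Stretching that bond brings us to an H5-C5 distance of 1.42 Å at the transition state. The forecast of 1.37 Å for H5-C5 is 0.05 Å shorter than the calculated value and counts as a hit.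

On the receiving side, the optimised structure has an H5-C7 distance of 1.43 Å. The forecast of 1.47 Å for H5-C7 is 0.04 Å longer than the calculated value and counts as a hit. H5-C7 at the transition state, 1.43 Å, and H5-C5, 1.42 Å, are about the same. Once the hydrogen has arrived, the path closes with an H5-C7 distance of 1.10 Å at the product end of the path.

Lengths are one view of the hydrogen's passage, and the electrons give another. Bond orders are Wiberg bond orders in the IAO basis and charges are IAO charges, at B3LYP-D3(BJ)/def2-SVP. The two bonds to the moving hydrogen come out with an H5-C5 bond order of 0.47 at the transition state and an H5-C7 bond order of 0.46. H5-C5 has covered 51% of the way to its product bond order, and H5-C7 has covered 48% of the way to its product bond order. On average the two forming and breaking bonds stand at 50% of their change in bond order. On the look of the structure at the top, the blind forecast that the transition state would be central holds: the transition state is central. At the transition state, H5-C5 and H5-C7 are about equally far along, and along the path the bonds change in one stage.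

The carbon chain deserves a look as well. The two bonds gaining double-bond character stand at a C5-C4 bond order of 1.37 at the transition state and a C3-C1 bond order of 1.38. The two giving it up show a C4-C3 bond order of 1.49 and a C1-C7 bond order of 1.35.

Next, the charges on the three atoms of the transfer, each compared with its own starting value. The carbon that gives up the hydrogen goes from C5 with a charge of -0.39 e at the reactant end of the path to C5 with a charge of -0.33 e at the transition state. The carbon that takes it goes from C7 with a charge of -0.25 e at the reactant end of the path to C7 with a charge of -0.32 e at the transition state. The travelling atom shows H5 with a charge of 0.14 e at the reactant end of the path and H5 with a charge of 0.14 e at the transition state.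

That leaves the energies, which were your actual question. Energies are given in free energy (harmonic, 1 M) at ωB97M-V/def2-TZVP//B3LYP-D3(BJ)/def2-SVP in the gas phase, unless something else is named, and a barrier is counted from the minimum at the reactant end of the path. For the whole step the calculation has a reaction energy of -0.9 kcal/mol in free energy (harmonic, 1 M) between the minima at the two ends of the path at ωB97M-V/def2-TZVP//B3LYP-D3(BJ)/def2-SVP in the gas phase.

What does a surrounding medium do? Going from the gas phase to the SMD (solvation model based on density) continuum model of toluene at B3LYP-D3(BJ)/def2-SVP, in electronic energy, moves the barrier, counted from the reactant at its lowest located minimum, by 0.2 kcal/mol, which counts as about the same. Going from the gas phase to the SMD (solvation model based on density) continuum model of acetonitrile at B3LYP-D3(BJ)/def2-SVP, in electronic energy, moves the barrier, counted from the reactant at its lowest located minimum, by 0.4 kcal/mol, which counts as about the same.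

Now the climb itself, across several functionals. With the saddle point and the minima on both sides kept as optimised at B3LYP-D3(BJ)/def2-SVP, the barrier in free energy (harmonic, 1 M) above the minimum at the reactant end of the path in the gas phase comes to 29.5 kcal/mol at B3LYP-D3(BJ)/def2-SVP, 33.4 kcal/mol at M06-2X/def2-TZVP, 27.8 kcal/mol at PBE0-D3(BJ)/def2-SVP, 32.2 kcal/mol at ωB97X-D/def2-SVP and 34.0 kcal/mol at ωB97M-V/def2-TZVP. The blind forecast of 35.0 kcal/mol for the barrier in free energy (harmonic, 1 M) above the minimum at the reactant end of the path at ωB97M-V/def2-TZVP//B3LYP-D3(BJ)/def2-SVP in the gas phase lies 1.0 kcal/mol over the calculated value and counts as a hit.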